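Which bonds have to be made and broken in `O=C1CC[N+:5](=[CH2:2])[N-:6]1.c1cc([C:9]#[CH:3])co1>>O=C1CC[N:5]2[CH2:2][C:9](c3ccoc3)=[CH:3][N:6]12`? Two bonds form, C2-C9 and N6-C3, and no bond breaks outright. As drawn, from left to right, this step is a 1,3-dipolar cycloaddition of an azomethine imine to an alkyne.

What are you looking at in each molecule? The azomethine imine `[CH2:2]=[N+:5]1CCC(=O)[N-:6]1` is a five-membered ring of N5, N6, a carbonyl carbon and two methylene carbons. N5 carries the positive charge and a double bond to the methylene end C2, outside the ring. N6 carries the negative charge and stands between N5 and the carbonyl carbon. The alkyne `[CH:3]#[C:9]c1ccoc1` has a hydrogen on C3, and C9 bears a furan ring, attached through a carbon that is not next to the ring oxygen.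

What else changes between these atoms? C2-N5 drops to a single bond, and C9-C3 drops to a double bond. And what is new in the product `O=C1CC[N:5]2[CH2:2][C:9](c3ccoc3)=[CH:3][N:6]12`? It has a second five-membered ring, made of N5, C2, C9, C3 and N6, which shares the nitrogen-nitrogen bond with the first ring. The two formal charges are gone, and C2 is now a methylene group between N5 and C9.

Geometries from B3LYP-D3(BJ)/def2-SVP; on them electronic energies in the gas phase, barriers from the separated molecules. This step's barrier reads 11.8 kcal/mol at M06-2X/def2-TZVP and 10.7 kcal/mol at ωB97M-V/def2-TZVP, a move by -1.1 kcal/mol. The median move among 392 steps of its class computed alike is -1.1 kcal/mol; between -1.6 kcal/mol and -0.5 kcal/mol fall eight of ten moves: this step lies inside that span. On a next step computed alike the M06-2X/def2-TZVP barrier and the class's median together estimate the barrier that ωB97M-V/def2-TZVP would give, allowance 0.6 kcal/mol: in the class itself that held for eight of ten or more of the steps. Taken as it is, this step's barrier at M06-2X/def2-TZVP misses the one at ωB97M-V/def2-TZVP by 1.1 kcal/mol; adding the median gives 10.7 kcal/mol and leaves 0.0 kcal/mol: within the allowance. The 392 steps counted include this step.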